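Good morning, everyone; put the two partners on the board and read them with me. Here is the step as drawn: `COC(=O)[CH:4]=[N+:1]=[N-:3].C/[N:5]=[CH:6]/CCC#N>>COC(=O)[C@H:4]1[N:1]=[N:3][N:5](C)[C@H:6]1CCC#N`. What sits on the reacting atoms? C4 carries the ester group and one hydrogen, and it is bonded to N1, which is bonded in turn to the terminal N3. On the other partner, N5 carries a methyl group, and C6 carries a hydrogen and a chain of two methylene groups that ends in the cyano group. What has to change? Two bonds form, C4-C6 and N3-N5, and the product is a five-membered ring. C4-N1 drops to a single bond, and C6-N5 drops to a single bond. As drawn, from left to right, this step is a 1,3-dipolar cycloaddition of a diazo compound to an imine.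

How high is the barrier of this step? And when you quote it, where does the count start, which method do you use, and what surrounds the molecules? Take these questions in turn. Energies are given in electronic energy at ωB97M-V/def2-TZVP//B3LYP-D3(BJ)/def2-SVP in the gas phase, unless something else is named, and a barrier is counted from the separated molecules. On that convention the calculation finds a barrier of 23.1 kcal/mol in electronic energy above the separated molecules at ωB97M-V/def2-TZVP//B3LYP-D3(BJ)/def2-SVP in the gas phase.

Where else can the count start? The two partners also form a complex, and that minimum is a starting point of its own. Counted from there, the same saddle point stands at a barrier of 30.4 kcal/mol in electronic energy above the complex of the two partners at ωB97M-V/def2-TZVP//B3LYP-D3(BJ)/def2-SVP in the gas phase. How far apart do the two starting points lie at the level of the geometries? Counted from the complex of the two partners the barrier in electronic energy at B3LYP-D3(BJ)/def2-SVP in the gas phase is 10.3 kcal/mol higher than counted from the separated molecules. Keep basis-set superposition in mind: with a double-zeta basis, partners that sit close use each other's basis functions, so the complex and the saddle point both come out a few kcal/mol too low relative to the separated molecules.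

Now keep the structures and change the method alone. Keeping the structures of the saddle point and of the minima on both sides as B3LYP-D3(BJ)/def2-SVP gave them, the barrier in electronic energy above the separated molecules in the gas phase is 19.6 kcal/mol at B3LYP-D3(BJ)/def2-SVP, 26.2 kcal/mol at B3LYP/6-31G(d), 17.5 kcal/mol at B3LYP-D3(BJ)/6-31G(d), 22.7 kcal/mol at M06-2X/6-311+G(d,p) and 23.1 kcal/mol at ωB97M-V/def2-TZVP. Take each of these against the level of the geometries. Set against B3LYP-D3(BJ)/def2-SVP, B3LYP/6-31G(d)//B3LYP-D3(BJ)/def2-SVP raises the barrier, counted from the separated molecules, by 6.6 kcal/mol, both in electronic energy in the gas phase. Next, set against B3LYP-D3(BJ)/def2-SVP, B3LYP-D3(BJ)/6-31G(d)//B3LYP-D3(BJ)/def2-SVP lowers the barrier, counted from the separated molecules, by 2.1 kcal/mol, both in electronic energy in the gas phase. The third comparison runs the same way: set against B3LYP-D3(BJ)/def2-SVP, M06-2X/6-311+G(d,p)//B3LYP-D3(BJ)/def2-SVP raises the barrier, counted from the separated molecules, by 3.1 kcal/mol, both in electronic energy in the gas phase.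

What happens when a continuum surrounds the molecules? Going from the gas phase to a conductor-like polarizable continuum model of acetonitrile at B3LYP-D3(BJ)/def2-SVP, in electronic energy, raises the barrier, counted from the separated molecules, by 1.6 kcal/mol. With the second model of that solvent, going from the gas phase to the SMD (solvation model based on density) continuum model of acetonitrile at B3LYP-D3(BJ)/def2-SVP, in electronic energy, moves the barrier, counted from the separated molecules, by 0.7 kcal/mol, which counts as about the same. Now the other solvent: going from the gas phase to a conductor-like polarizable continuum model of toluene at B3LYP-D3(BJ)/def2-SVP, in electronic energy, moves the barrier, counted from the separated molecules, by 0.8 kcal/mol, which counts as about the same. Its second model completes the set: going from the gas phase to the SMD (solvation model based on density) continuum model of toluene at B3LYP-D3(BJ)/def2-SVP, in electronic energy, moves the barrier, counted from the separated molecules, by 0.6 kcal/mol, which counts as about the same.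

Where does the step lead? The step shows a -5.5 kcal/mol reaction energy in electronic energy between the minima at the two ends of the path at B3LYP-D3(BJ)/def2-SVP in the gas phase. It also shows a -10.3 kcal/mol reaction energy in electronic energy between the minima at the two ends of the path at ωB97M-V/def2-TZVP//B3LYP-D3(BJ)/def2-SVP in the gas phase.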